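`COC(=O)[C@@:3]12C[C@H](NC(C)=O)[C@@H:2]([CH:9]=[CH:4]1)[O:6][C:1]2=O`

Notes on this step, for later. C3 carries the methyl ester and is also bonded to C1, the lactone carbonyl carbon. C2 carries the lactone oxygen O6, and the carbon next to C2 bears the acetamido group. A methylene links that carbon to C3. C4 sits on C3 and C9 sits on C2, with a double bond between them. The carbocycle of the reactant has six members. The bridge C1-O6 spans C3 and C2.

The step as drawn: `COC(=O)[C@@:3]12C[C@H](NC(C)=O)[C@@H:2]([CH:9]=[CH:4]1)[O:6][C:1]2=O>>COC(=O)[C:3]1=[CH:4][CH:9]=[CH:2][C@@H](NC(C)=O)C1.O=[C:1]=[O:6]`.

The step drawn here, read from left to right, is a retro-Diels-Alder loss of carbon dioxide from the bicyclic adduct of a 2-pyrone and an alkene.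

Reading the two sides against each other, C3-C1 breaks and C2-O6 breaks. C3-C4 rises to a double bond, C9-C2 rises to a double bond and O6-C1 rises to a double bond, while C4-C9 drops to a single bond. In the product the ester stays on C3, now part of the diene.

The forecaster reasoned that the ester on C3 should ease the stretching of C3-C1 and should sit in conjugation with the new diene in the product. The forecaster thought the ester would lower the barrier slightly. The forecaster expected the reaction to run clearly downhill despite the two bonds lost. It reasoned that carbon dioxide and the conjugated diene with its ester should both be very favourable products.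

How high is the saddle point? Barriers are counted from the reactant at its lowest located minimum; unless something else is named they are given in electronic energy, in the gas phase, at ωB97M-V/def2-TZVP//B3LYP-D3(BJ)/def2-SVP. The climb comes out as a barrier in electronic energy above the reactant at its lowest located minimum at ωB97M-V/def2-TZVP//B3LYP-D3(BJ)/def2-SVP in the gas phase that comes to 34.0 kcal/mol. The blind forecast of 29.0 kcal/mol for the barrier in electronic energy above the reactant at its lowest located minimum at ωB97M-V/def2-TZVP//B3LYP-D3(BJ)/def2-SVP in the gas phase came out 5.0 kcal/mol too low.

This path has a second starting point, and it comes with a barrier in electronic energy above the minimum at the reactant end of the path at ωB97M-V/def2-TZVP//B3LYP-D3(BJ)/def2-SVP in the gas phase that comes to 34.0 kcal/mol.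

Next question: what do other levels do on the same structures? On the geometries optimised at B3LYP-D3(BJ)/def2-SVP, the saddle point's and those of the minima on both sides, the barrier in electronic energy above the reactant at its lowest located minimum in the gas phase comes to 26.6 kcal/mol at B3LYP-D3(BJ)/def2-SVP, 26.1 kcal/mol at B3LYP-D3(BJ)/6-31G(d), 34.7 kcal/mol at M06-2X/def2-TZVP, 31.7 kcal/mol at PBE0-D3(BJ)/def2-SVP and 34.0 kcal/mol at ωB97M-V/def2-TZVP.

The shifts are worth copying down one at a time. To begin with, set against B3LYP-D3(BJ)/def2-SVP, B3LYP-D3(BJ)/6-31G(d)//B3LYP-D3(BJ)/def2-SVP moves the barrier, counted from the reactant at its lowest located minimum, by 0.5 kcal/mol, which counts as about the same, both in electronic energy in the gas phase. Next on my list, set against B3LYP-D3(BJ)/def2-SVP, M06-2X/def2-TZVP//B3LYP-D3(BJ)/def2-SVP raises the barrier, counted from the reactant at its lowest located minimum, by 8.1 kcal/mol, both in electronic energy in the gas phase. Finally, set against B3LYP-D3(BJ)/def2-SVP, PBE0-D3(BJ)/def2-SVP//B3LYP-D3(BJ)/def2-SVP raises the barrier, counted from the reactant at its lowest located minimum, by 5.1 kcal/mol, both in electronic energy in the gas phase.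

Where does the step lead? The path closes on a -11.7 kcal/mol reaction energy in electronic energy between the minima at the two ends of the path at ωB97M-V/def2-TZVP//B3LYP-D3(BJ)/def2-SVP in the gas phase. The calculation also has a -16.4 kcal/mol reaction energy in electronic energy between the minima at the two ends of the path at B3LYP-D3(BJ)/def2-SVP in the gas phase. The products show a -6.0 kcal/mol reaction energy in electronic energy between the separate, relaxed molecules of the two sides at ωB97M-V/def2-TZVP//B3LYP-D3(BJ)/def2-SVP in the gas phase. The blind forecast of -14.0 kcal/mol for the reaction energy in electronic energy between the separate, relaxed molecules of the two sides at ωB97M-V/def2-TZVP//B3LYP-D3(BJ)/def2-SVP in the gas phase came out 8.0 kcal/mol too low.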